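`C1CC[Se:5]C1.Clc1ccc([C:3](=[O:6])[O:7][OH:2])cc1`

Which bonds have to be made and broken here, from Se5-O2 to O2-O7? You can read them off the drawing: `C1CC[Se:5]C1.Clc1ccc([C:3](=[O:6])[O:7][OH:2])cc1>>C1CC[Se:5](=[O:2])C1.Clc1ccc([C:3]([OH:6])=[O:7])cc1`.

As drawn, from left to right, this step is an oxidation of a selenide to the selenoxide by a peracid.

Let's take the left side. What is `C1CC[Se:5]C1`? It is a five-membered ring of Se5 and four methylene carbons, and Se5 is bonded to two of those carbons. The partner, `[O:6]=[C:3]([O:7][OH:2])c1ccc(Cl)cc1`, is the peracid: a benzene ring with chlorine para to the carbon that carries C3. C3 holds O6 by a double bond and O7 by a single bond. From O7 the chain runs on to O2, and O2 carries H2.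

What do you find on the right? `[O:2]=[Se:5]1CCCC1` is the selenoxide, with O2 now on Se5, drawn by a double bond. `[O:7]=[C:3]([OH:6])c1ccc(Cl)cc1` is para-chlorobenzoic acid: C3 carries O6 as a hydroxyl oxygen with the former H2 on it, and O7 as the carbonyl oxygen.

Now compare the two sides bond by bond. Which bonds are new? Se5-O2 forms, and H2-O6 forms. Which are gone? O2-H2 breaks, and O2-O7 breaks. You can follow each atom: O2 passes from O7 to Se5, and H2 passes from O2 to O6. What happens at C3? O7-C3 rises to a double bond, and C3-O6 drops to a single bond.

The geometries come from B3LYP-D3(BJ)/def2-SVP and stay the same at both levels; by reaction energy is meant the difference between the separate, relaxed molecules of the two sides; the energies are electronic, in the gas phase.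

The reaction energy of this step is -24.3 kcal/mol at B3LYP/def2-SVP, -25.2 kcal/mol at B3LYP-D3(BJ)/def2-SVP; the shift is -0.9 kcal/mol.

Over 36 counted steps of this class, the median shift is -1.0 kcal/mol and eight of ten fall between -1.5 kcal/mol and -0.8 kcal/mol; among those counted, this step lies inside that span.

For a further step of this class, the estimate of the reaction energy at B3LYP-D3(BJ)/def2-SVP is the value at B3LYP/def2-SVP less 1.0 kcal/mol, usually to within 0.5 kcal/mol, as far as that span reaches from the median; such a margin covers the move from one level to the other and says nothing of the error left at the second.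

Applied to this step, the rule turns -24.3 kcal/mol into -25.3 kcal/mol (less 1.0 kcal/mol); at B3LYP-D3(BJ)/def2-SVP the calculation gives -25.2 kcal/mol; the two values lie 0.1 kcal/mol apart, inside the margin.

How often such an estimate holds was counted on some computed cases of the class; for further cases it may hold less often.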